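Which groups sit on or next to the reacting atoms of `C[C@H:9]1[CH:7]=[C:4](c2cccc(Cl)c2)[CH2:3][N:1]=[N:8]1>>C/[CH:9]=[CH:7]\[C:4](c1cccc(Cl)c1)=[CH2:3].[N:1]#[N:8]`? C9 carries a methyl group and one hydrogen, and it is the one stereocentre of the reactant. C3 is a methylene carbon with two hydrogens. C4, next to C3, carries the meta-chlorophenyl group, and C7, next to C9, carries one hydrogen. N1 and N8 carry no group at all: N1 is bonded to C3, N8 to C9, and the two nitrogens are joined by a double bond.

What ring do these atoms make? The reactant has a ring of six atoms, four carbons and two nitrogens. The other double bond of the ring joins C7 and C4, and the saturated carbons C9 and C3 stand between the two double bonds.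

Which bonds must change to reach the products? Two bonds break, C9-N8 and C3-N1, and the two nitrogens leave the ring as one molecule of dinitrogen. N1-N8 rises to a triple bond. C9-C7 rises to a double bond, C4-C3 rises to a double bond, and C7-C4 drops to a single bond.

What becomes of the groups? The methyl group stays on C9 and the chlorophenyl group stays on C4. The ring is gone, and C3, C4, C7 and C9 form an open chain with a methylene end at C3. The stereocentre at C9 is gone as well, and as drawn the methyl group and C4 stand cis across C9-C7.

How high is the saddle point on the way from the ring to the diene and dinitrogen?

No structure was relaxed in a solvent: each number there rests on single points at the gas-phase geometries and is set against the gas phase; energies are electronic, at B3LYP-D3(BJ)/def2-SVP, the barrier counted from the minimum at the reactant end of the path; 0.5 kcal/mol or less counts as about the same. The calculation finds for this step a barrier of 12.7 kcal/mol in the gas phase. With the conductor-like model, acetonitrile raises the barrier by 2.3 kcal/mol; toluene raises it by 1.3 kcal/mol. With SMD, acetonitrile raises the barrier by 2.9 kcal/mol; toluene raises it by 1.6 kcal/mol. Between the conductor-like model and SMD the barrier differs most for acetonitrile: by 0.6 kcal/mol, SMD's being the higher.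

What of the charge on the reacting atoms of this step?

The charges are IAO charges. The labelled atoms are the two ring nitrogens N1 and N8, C9 with its methyl group, the ring carbons C7 and C4, and the methylene carbon C3; at them C9-N8 and C3-N1 break, N1-N8 rises to a triple bond, C9-C7 rises to a double bond, C4-C3 rises to a double bond, and C7-C4 drops to a single bond. The labelled atoms bear about as much charge, whatever its sign, at the transition state as at the reactant end of the path. Take 100 steps computed alike whose labelled atoms bear about as much charge, signs aside, at the transition state: acetonitrile in the conductor-like model lowers the barrier in 48 of them, leaves it about the same in 35 and raises it in 17; this step is among the 17 with the higher barrier; in SMD acetonitrile raises this step's barrier.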